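Let us begin with what the forecaster could see, and what it could not. It had the drawn structures and the list of bonds that change, and it had no computed number of any kind. You get the same view: `Cn1c(C[S@@+:2](c2c(Cl)cccc2Cl)[O-:5])c(C(=O)OC(C)(C)C)c2cc([O-])ccc21.C[CH2:6][Br:1]>>Cn1c(C[S@@+:2](c2c(Cl)cccc2Cl)[O:5][CH2:6]C)c(C(=O)OC(C)(C)C)c2cc([O-])ccc21.[Br-:1]`.

The step is a substitution of halide by an anion.

What can you read off the drawing? O5 bears a formal negative charge and is bonded to S2, which bears a formal positive charge. A further oxygen on the fused ring also bears a negative charge. In the product, O5 is bonded to C6, and bromide stands alone. So O5-C6 forms and C6-Br1 breaks.

What did the forecaster make of this? It reasoned that O5 should be a reasonable nucleophile, though the sulfur centre would tie up part of its charge. It also thought the chlorinated aryl ring would pull density from O5. The forecaster judged that the step would amount to a neutral nucleophile attacking a neutral electrophile. The forecaster argued that separating charge in this way should be costly. It expected the remote negative charge to raise the energy of the oxygen lone pairs and to repel the departing bromide. From all of this the forecaster inferred a single figure for the barrier. For the transition state the forecaster reasoned that C6-Br1 should be strongly stretched, since the halide would have to depart before the charge could be stabilised. It expected O5-C6 to be clearly longer than the bond in the product, since oxygen would be a compact atom with a weakly bonding partner.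

So what does the calculation say? The energies and structures stem from OrbMol v2 (a neural network potential). The zero is the complex of the two partners, in gas-phase electronic energy, unless noted.

How high is the climb? This step has a barrier that comes to 30.8 kcal/mol. The blind forecast of 27.0 kcal/mol for the barrier ended up 3.8 kcal/mol too low. The barrier rests on a single initial conformer.

Now look at the saddle point itself. Charges and Wiberg bond orders were computed with GFN2-xTB. Here you find O5-C6 with a bond order of 0.40 in the transition state beside C6-Br1 with a bond order of 0.40. The sulfur end of the new link shows S2-O5 with a bond order of 1.52. The geometry at the central carbon has O5-C6-Br1 at 166° in the transition structure. And where does the charge sit? The substrate has given up charge at the saddle point, and the bromoethane has taken up charge at the transition state.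

Take the breaking bond next. In the reactants you find a C6-Br1 length of 1.96 Å in the path's first minimum, and the saddle point has C6-Br1 at 2.70 Å at the saddle point. The forecast of 2.48 Å for C6-Br1 ended up 0.22 Å too short.

What about the forming bond? The product has O5-C6 at 1.47 Å at the path's end, and the saddle point has an O5-C6 separation of 1.88 Å at the transition state. For this bond, the forecast of 1.96 Å for O5-C6 proved 0.08 Å too long. The potential was trained to match ωB97M-V with def2-TZVPD.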